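Which number do I quote as the barrier of this step, when several seem equally correct?

Let us begin with the bonds that have to be made and broken. In `C/[C:5](=[CH:2]/[C:1](c1ccc(Br)cc1)=[O:7])[O:9][CH:8]=O>>C[C:5](/[CH:2]=[C:1](/c1ccc(Br)cc1)[O:7][CH:8]=O)=[O:9]`, O7-C8 forms and O9-C8 breaks. O9 is bonded to C5, O7 is bonded to C1, and C2 joins those two carbons. C8 keeps its hydrogen and its doubly bonded oxygen while it moves from O9 to O7. The rest of the chain changes its drawn bonds in the same step: C5-O9 rises to a double bond, O7-C1 drops to a single bond, C1-C2 rises to a double bond, and C2-C5 drops to a single bond.

As drawn, from left to right, this step is a 1,5-shift of an acyl group between the two oxygens of an enol ester of a 1,3-dicarbonyl compound.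

So there are two questions to ask. How high is the saddle point? And what becomes of that number when the kind of energy, the level or the medium changes?

For the energies we need a convention: barriers are counted from the reactant at its lowest located minimum; unless something else is named they are given in electronic energy, in the gas phase, at ωB97M-V/def2-TZVP//B3LYP-D3(BJ)/def2-SVP. On that footing, the step has an 11.7 kcal/mol barrier in electronic energy above the reactant at its lowest located minimum at ωB97M-V/def2-TZVP//B3LYP-D3(BJ)/def2-SVP in the gas phase.

Now we go through the kinds of energy. With zero-point energy, the step has an 11.4 kcal/mol barrier in electronic energy with zero-point energy above the reactant at its lowest located minimum at ωB97M-V/def2-TZVP//B3LYP-D3(BJ)/def2-SVP in the gas phase.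

The enthalpy of activation is the enthalpy difference between the saddle point and the reactant, which includes the vibrational and thermal contributions on top of the electronic energy.

In enthalpy, the calculation gives a 10.8 kcal/mol barrier in enthalpy above the reactant at its lowest located minimum at ωB97M-V/def2-TZVP//B3LYP-D3(BJ)/def2-SVP in the gas phase. The next kind is a 12.7 kcal/mol barrier in free energy (harmonic, 1 atm) above the reactant at its lowest located minimum at ωB97M-V/def2-TZVP//B3LYP-D3(BJ)/def2-SVP in the gas phase. A change of standard state gives a 12.7 kcal/mol barrier in free energy (harmonic, 1 M) above the reactant at its lowest located minimum at ωB97M-V/def2-TZVP//B3LYP-D3(BJ)/def2-SVP in the gas phase. The treatment of the low modes gives a 12.1 kcal/mol barrier in free energy (low modes after Grimme, 1 atm) above the reactant at its lowest located minimum at ωB97M-V/def2-TZVP//B3LYP-D3(BJ)/def2-SVP in the gas phase. With both choices made, the step has a 12.1 kcal/mol barrier in free energy (low modes after Grimme, 1 M) above the reactant at its lowest located minimum at ωB97M-V/def2-TZVP//B3LYP-D3(BJ)/def2-SVP in the gas phase. For comparison, going from electronic energy to free energy (harmonic, 1 atm) at B3LYP-D3(BJ)/def2-SVP in the gas phase moves the barrier, counted from the reactant at its lowest located minimum, by 1.0 kcal/mol, which counts as about the same. Likewise, going from electronic energy to free energy (low modes after Grimme, 1 M) at B3LYP-D3(BJ)/def2-SVP in the gas phase moves the barrier, counted from the reactant at its lowest located minimum, by 0.5 kcal/mol, which counts as about the same.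

Next, we keep the geometries and change the level: on the geometries optimised at B3LYP-D3(BJ)/def2-SVP, the saddle point's and those of the minima on both sides, the barrier in electronic energy above the reactant at its lowest located minimum in the gas phase comes to 10.4 kcal/mol at B3LYP-D3(BJ)/def2-SVP, 13.3 kcal/mol at M06-2X/def2-TZVP, 8.6 kcal/mol at PBE0-D3(BJ)/def2-TZVP and 11.7 kcal/mol at ωB97M-V/def2-TZVP. Taken one at a time, in electronic energy in the gas phase, the change from B3LYP-D3(BJ)/def2-SVP to M06-2X/def2-TZVP//B3LYP-D3(BJ)/def2-SVP raises the barrier, counted from the reactant at its lowest located minimum, by 3.0 kcal/mol. In the other case, in electronic energy in the gas phase, the change from B3LYP-D3(BJ)/def2-SVP to PBE0-D3(BJ)/def2-TZVP//B3LYP-D3(BJ)/def2-SVP lowers the barrier, counted from the reactant at its lowest located minimum, by 1.8 kcal/mol.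

The continuum media come last. For the polar medium, going from the gas phase to a conductor-like polarizable continuum model of acetonitrile at B3LYP-D3(BJ)/def2-SVP, in electronic energy, moves the barrier, counted from the reactant at its lowest located minimum, by 0.0 kcal/mol, which counts as about the same; going from the gas phase to the SMD (solvation model based on density) continuum model of acetonitrile at B3LYP-D3(BJ)/def2-SVP, in electronic energy, moves the barrier, counted from the reactant at its lowest located minimum, by 0.3 kcal/mol, which counts as about the same. For the other medium, going from the gas phase to a conductor-like polarizable continuum model of toluene at B3LYP-D3(BJ)/def2-SVP, in electronic energy, moves the barrier, counted from the reactant at its lowest located minimum, by 0.0 kcal/mol, which counts as about the same; going from the gas phase to the SMD (solvation model based on density) continuum model of toluene at B3LYP-D3(BJ)/def2-SVP, in electronic energy, moves the barrier, counted from the reactant at its lowest located minimum, by 0.4 kcal/mol, which counts as about the same.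

And where does the step lead? The step shows a reaction energy of 0.5 kcal/mol in electronic energy between the minima at the two ends of the path at B3LYP-D3(BJ)/def2-SVP in the gas phase. It ends with a reaction energy of 0.7 kcal/mol in electronic energy between the minima at the two ends of the path at ωB97M-V/def2-TZVP//B3LYP-D3(BJ)/def2-SVP in the gas phase.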